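What is the barrier of the step in which `[CH2:3]=[CH:9]/[CH:1]=[CH:7]/C(F)(F)F` adds to `O=C1C=CC(=O)[C:8](Br)=[CH:2]1`, and what value does it take in each kind of energy?

In `[CH2:3]=[CH:9]/[CH:1]=[CH:7]/C(F)(F)F` the trifluoromethyl group sits on C7, at one end of the four-carbon chain, and the other end, C3, is a methylene. In `O=C1C=CC(=O)[C:8](Br)=[CH:2]1` C8 carries bromine and stands next to one ring carbonyl, while C2 carries hydrogen and stands next to the other. C3-C2 and C7-C8 form, C9-C1 rises to a double bond, and C3-C9, C1-C7 and C2-C8 each drop to a single bond. At the exo transition state the reacting atoms form a ring of six atoms. As drawn, from left to right, this step is a Diels-Alder reaction.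

The forecaster reasoned that the trifluoromethyl group would drain electron density from the diene. It expected this to weaken the pairing with the electron-poor quinone. It also expected a cost from C7 bonding to C8, because the two substituted carbons would end up adjacent and one would become quaternary. The forecaster concluded that the barrier would sit above that of an ordinary quinone addition. The forecaster reasoned that the step would release energy, since two pi bonds would become two sigma bonds. It judged that the quaternary bromine-bearing carbon and the lost quinone conjugation would trim that release. It expected the product to lie clearly but not dramatically below the separated reactants.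

From here on, the level is ωB97M-V/def2-TZVP//B3LYP-D3(BJ)/def2-SVP in the gas phase and the energies are given in electronic energy, unless something else is named; a barrier is counted from the separated molecules. For the exo transition state the calculation finds a barrier of 20.0 kcal/mol in electronic energy above the separated molecules at ωB97M-V/def2-TZVP//B3LYP-D3(BJ)/def2-SVP in the gas phase. Concerning the height of the saddle point, the blind forecast of 22.0 kcal/mol for the barrier in electronic energy above the separated molecules at ωB97M-V/def2-TZVP//B3LYP-D3(BJ)/def2-SVP in the gas phase was 2.0 kcal/mol too high, which counts as a hit. Across the whole step from reactants to product, the calculation returns a reaction energy in electronic energy between the separate, relaxed molecules of the two sides at ωB97M-V/def2-TZVP//B3LYP-D3(BJ)/def2-SVP in the gas phase that comes to -41.8 kcal/mol. The blind forecast of -27.0 kcal/mol for the reaction energy in electronic energy between the separate, relaxed molecules of the two sides at ωB97M-V/def2-TZVP//B3LYP-D3(BJ)/def2-SVP in the gas phase was 14.8 kcal/mol too high.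

Now the barrier in the other kinds of energy. Zero-point energy is the vibrational energy that a molecule retains even in its lowest vibrational state. Going from electronic energy to electronic energy with zero-point energy at B3LYP-D3(BJ)/def2-SVP in the gas phase raises the barrier, counted from the separated molecules, by 1.3 kcal/mol. The next kind is enthalpy, where the calculation places a barrier of 20.7 kcal/mol in enthalpy above the separated molecules at ωB97M-V/def2-TZVP//B3LYP-D3(BJ)/def2-SVP in the gas phase. Free energy comes next, and the saddle point stands at a barrier of 35.5 kcal/mol in free energy (harmonic, 1 atm) above the separated molecules at ωB97M-V/def2-TZVP//B3LYP-D3(BJ)/def2-SVP in the gas phase. Going from electronic energy to free energy (harmonic, 1 atm) at B3LYP-D3(BJ)/def2-SVP in the gas phase raises the barrier, counted from the separated molecules, by 15.5 kcal/mol. The treatment of the low modes leads to a barrier of 36.3 kcal/mol in free energy (low modes after Grimme, 1 atm) above the separated molecules at ωB97M-V/def2-TZVP//B3LYP-D3(BJ)/def2-SVP in the gas phase. Last comes the standard state, with a barrier of 33.6 kcal/mol in free energy (harmonic, 1 M) above the separated molecules at ωB97M-V/def2-TZVP//B3LYP-D3(BJ)/def2-SVP in the gas phase and a barrier of 34.4 kcal/mol in free energy (low modes after Grimme, 1 M) above the separated molecules at ωB97M-V/def2-TZVP//B3LYP-D3(BJ)/def2-SVP in the gas phase.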